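`Fc1ccc([N:4]=[N+:3]=[N-:9])cc1.OC[C:6]#[CH:8]>>OC[c:6]1[n:9][n:3][n:4](-c2ccc(F)cc2)[cH:8]1`

`Fc1ccc([N:4]=[N+:3]=[N-:9])cc1.Br[C:6]#[CH:8]>>Fc1ccc(-[n:4]2[n:3][n:9][c:6](Br)[cH:8]2)cc1`

Each of the two reactions drawn here, read from left to right, is a 1,3-dipolar cycloaddition of an azide to an alkyne.

Same in both reactions: the azide partner, a benzene ring with fluorine para to a chain of three nitrogens. N4 is the nitrogen on the ring, N3 is the middle one with the formal plus charge, and N9 is the terminal one with the formal minus charge. The alkyne partner also keeps the same core: a carbon-carbon triple bond, C8-C6, with C8 the terminal carbon carrying hydrogen.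

Two bonds form in each reaction: N4-C8 and N9-C6. They close a ring of five atoms, N4, N3, N9, C6 and C8, which is a triazole. No bond is drawn as breaking: C8-C6, triple in the alkyne, ends up as a ring bond.

The one change is the group on C6. In the hydroxymethyl member, C6 carries a methylene bearing a hydroxyl, and the alkyne is propargyl alcohol. In the bromo member, C6 carries a bromine atom directly, and the alkyne is bromoacetylene. Either way, the group sits on one of the atoms that gains a bond. Each product has the fluorophenyl ring on N4, hydrogen on C8, and the group of its member still on C6.

The energies at both levels rest on the geometries optimised at B3LYP-D3(BJ)/def2-SVP; electronic energy and the gas phase hold for every barrier here; gaps of 1.0 kcal/mol or less are left uncalled; the zero of both barriers is the separated molecules.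

The hydroxymethyl member comes to a barrier of 12.0 kcal/mol at B3LYP-D3(BJ)/def2-SVP, the bromo member to one of 15.5 kcal/mol; the hydroxymethyl member's is the lower by 3.5 kcal/mol.

At B3LYP-D3(BJ)/def2-TZVP the barrier is 16.0 kcal/mol for the hydroxymethyl member and 18.3 kcal/mol for the bromo member: the hydroxymethyl member has the lower one, by 2.3 kcal/mol.

The barriers move by +4.0 kcal/mol for the hydroxymethyl member and by +2.8 kcal/mol for the bromo member between B3LYP-D3(BJ)/def2-SVP and B3LYP-D3(BJ)/def2-TZVP; the gap, the bromo member's barrier less the hydroxymethyl member's, goes from +3.5 kcal/mol to +2.3 kcal/mol: a move of 1.2 kcal/mol.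

Across 420 counted pairs of 327 reactions in this class, by size, the median move is 3.9 kcal/mol for a barrier and 0.3 kcal/mol for a gap, and eight gaps of ten move by 0.7 kcal/mol or less; 226 of the pairs have a gap that is called at B3LYP-D3(BJ)/def2-SVP: at B3LYP-D3(BJ)/def2-TZVP the order is kept in 183 of these, turned round in 1 and too close to call in 42; this pair is among those counted.

Turning to a further pair of the class, the estimate of the gap at B3LYP-D3(BJ)/def2-TZVP is the gap at B3LYP-D3(BJ)/def2-SVP, to within 0.7 kcal/mol in eight cases of ten; against a gap's 0.3 kcal/mol, a barrier's own median move is 3.9 kcal/mol: twice as much or more; none of these numbers says how accurate either level is.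

With 1.2 kcal/mol, the move of this pair's gap lies beyond the 0.7 kcal/mol that eight of ten keep; the order of the two holds, with the hydroxymethyl member the lower at B3LYP-D3(BJ)/def2-SVP as at B3LYP-D3(BJ)/def2-TZVP.

How often such an estimate holds was counted on some computed cases of the class; for further cases it may hold less often.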